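The forecaster had the drawn structures, the bonds that change and the conditions of the calculation in front of it, and not one number from that calculation. The drawing is this reaction: `[CH:10](=[O:3])CC(=O)CCCCCCC.C1CC[N:8]([C@@H]1C(=O)[OH:7])[C:4]1=[CH:1]CCCC1>>C(CCC)CCCC(=O)C[C@@H:10]([C@H:1]1/[C:4](=[N+:8]2/[C@H](C([O-:7])=O)CCC2)CCCC1)[OH:3]`. The step is an addition of a proline enamine to an aldehyde.

For a synthetic chemist, the drawing holds plenty. On the left stand two molecules. The substrate is an open chain with a ketone and, one methylene group along, an aldehyde, with C10 as the aldehyde carbon and O3 as its oxygen. The cyclohexanone proline enamine has a six-membered carbon ring with a double bond between C4 and C1. C4 carries N8, the nitrogen of the five-membered proline ring, and that ring bears a carboxylic acid with H7 on O7.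

Two bonds form: C10-C1 joins the two molecules, and O3-H7 makes a hydroxyl group on C10. One bond breaks, H7-O7. In the drawing of the product, C4-C1 drops to a single bond, N8-C4 rises to a double bond and C10-O3 turns into a single bond. As drawn, the product carries a formal positive charge on N8 and a formal negative charge on O7.

The forecaster reasoned that a bare pair of opposite charges would be very unfavourable here. It reasoned that the proton should move soon enough to neutralise the charge developing on O3. The forecaster expected H7 to stretch clearly away from O7 and to be nearly shared between the two oxygens. The forecaster argued that charge separation would push the saddle point later. The forming C10-C1 bond should then be fairly short. The forecaster reasoned that the acid would act on the aldehyde from inside the associated pair, and that this would keep the barrier down. Tightening the arrangement should add some entropy cost on top.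

Structures and energies come from OrbMol v2, a neural network potential. The zero is the complex of the two partners, with gas-phase free energy (Grimme's treatment of low modes, 1 atm and 298 K), unless noted.

For this step the computation finds a barrier of 8.4 kcal/mol. The blind forecast of 12.5 kcal/mol for the barrier ended up 4.1 kcal/mol too high. The step as drawn has a reaction energy that comes to -2.9 kcal/mol between the minima at either end. The path was traced from a single initial conformer.

Now to the bonds, one at a time. The bond orders are Wiberg's, from GFN2-xTB. Take the new carbon-carbon bond. The transition state has a C10-C1 length of 2.03 Å at the saddle point. The forecast of 2.02 Å for C10-C1 turned out 0.01 Å too short. The saddle point also carries C10-C1 with a bond order of 0.41. In the product, the optimised structure shows C10-C1 measuring 1.57 Å at the end of the path.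

For the bonds of the enamine and the aldehyde, the transition state shows C4-C1 with a bond order of 1.36 at the saddle, N8-C4 with a bond order of 1.36 and C10-O3 with a bond order of 1.45.

That leaves H7 and its two oxygens. In the reactant, the acid has an H7-O7 separation of 0.98 Å at the start of the path. In the product, the new hydroxyl group has O3-H7 measuring 1.00 Å in the path's last minimum. The saddle point has O3-H7 with a bond order of 0.16 in the transition structure, beside H7-O7 with a bond order of 0.68. H7-O7 at the saddle, 1.03 Å, is shorter than O3-H7, 1.49 Å. The blind guess of 1.20 Å for H7-O7 at the saddle proved 0.17 Å too long. The potential imitates ωB97M-V/def2-TZVPD. A shift fitted to DFT on related steps lowered the energy of the saddle point by three tenths of a kcal/mol.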